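What sits on the reacting atoms of `C[N+:6](C)([C@@H:1](c1ccccc1Cl)[CH:7]=[CH2:9])[O-:8]>>C[N:6](C)[O:8][CH2:9]/[CH:7]=[CH:1]/c1ccccc1Cl`? N6 carries two methyl groups, O8 and C1, and it bears the formal positive charge. O8 is bonded to N6 alone and bears the formal negative charge. C1 carries one hydrogen, a chlorinated phenyl ring and C7. The chlorine stands on the ring carbon next to the one attached to C1. C7 carries one hydrogen and is joined by a double bond to C9, a methylene end.

How are these atoms linked? Starting from the oxygen, the chain runs O8, N6, C1, C7, C9. That makes five atoms, with O8 at one end and C9 at the other. In the reactant, these two ends share no bond.

What differs between the two sides? In the product, O8 is bonded to C9 and still to N6, while N6 has lost its bond to C1. C9-O8 forms and C1-N6 breaks. C7-C1 rises to a double bond, and C9-C7 drops to a single bond. All four changes belong to the same step. Both formal charges are absent from the product, where N6 is a neutral nitrogen bearing its two methyl groups and O8.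

What becomes of C1? In the reactant it holds four different groups and is drawn with a defined configuration. In the product it is a doubly bonded carbon with one hydrogen and the chlorinated ring, and that stereocentre is gone. The new double bond is drawn trans, with the ring and C9 on opposite sides.

How high is the barrier of this step?

No structure was relaxed in a solvent: each number there rests on single points at the gas-phase geometries and is set against the gas phase; energies are electronic, at B3LYP-D3(BJ)/def2-SVP, the barrier counted from the minimum at the reactant end of the path; 0.5 kcal/mol or less counts as about the same. The calculation finds a barrier of 2.2 kcal/mol in the gas phase.

In acetonitrile the conductor-like model raises the barrier by 2.3 kcal/mol and SMD raises it by 1.5 kcal/mol. In toluene the conductor-like model raises the barrier by 1.2 kcal/mol and SMD raises it by 0.4 kcal/mol: the second counts as about the same as in the gas phase. Acetonitrile leaves the barrier 1.1 kcal/mol above where toluene leaves it, both in the conductor-like model.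

The charges are IAO charges. The labelled atoms are N6 and O8 of the amine oxide and the three chain carbons C1, C7 and C9: C9-O8 forms, C1-N6 breaks, C7-C1 rises to a double bond and C9-C7 drops to a single bond. Signs aside, the labelled atoms bear 0.14 e less charge at the transition state than at the reactant end of the path. Of every 100 steps computed alike whose labelled atoms bear over 0.10 e less charge, signs aside, at the transition state, acetonitrile in the conductor-like model lowers the barrier in 31, leaves it about the same in 35 and raises it in 34: this step is one of the 34 with the higher barrier; in SMD acetonitrile raises this step's barrier. On the same geometries the more reliable ωB97M-V/def2-TZVP puts this step's gas-phase barrier about 9 kcal/mol higher than B3LYP-D3(BJ)/def2-SVP does, which would make it about 11 kcal/mol.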